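`C[N:9](C)[C@@:1]1(CC=O)[N:4]=[N:3]1`

C1-N4 and C1-N3 are the two bonds that have to break in `C[N:9](C)[C@@:1]1(CC=O)[N:4]=[N:3]1>>C[N:9](C)[C:1]CC=O.[N:4]#[N:3]`, and the drawing marks no new bond between atoms that were apart. The step drawn here, read from left to right, is a loss of dinitrogen from a diazirine to a carbene.

The reactant holds a three-membered ring of C1, N3 and N4. N3 and N4 are joined to each other by a double bond, and each has one single bond to C1. Neither nitrogen carries any other group. C1 is the one carbon of the ring and has four bonds: two into the ring, one to N9 and one to a methylene carbon. N9 is the nitrogen of a dimethylamino group, with its two methyl groups and C1 as its three neighbours. The methylene carbon is joined to an aldehyde group, whose carbon and oxygen stand outside the reacting atoms and are drawn the same on both sides. All atoms in the drawing are neutral, on the left and on the right. One molecule goes in, and two come out.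

Once C1-N4 and C1-N3 are gone, the ring is open and N3 and N4 leave as a free molecule, joined by the triple bond of dinitrogen where the ring had a double bond. C1 is left with two neighbours, N9 and the methylene carbon, and it is the carbene centre of the other product. The line from N9 to C1 is drawn single on both sides.

Counted from the reactant at its lowest located minimum: electronic energies, gas phase, geometries from B3LYP-D3(BJ)/def2-SVP throughout. At M06-2X/def2-TZVP this step's barrier is 21.4 kcal/mol, at ωB97M-V/def2-TZVP 20.0 kcal/mol: a move by -1.4 kcal/mol. That move has a median of -2.1 kcal/mol in its class (56 steps computed alike) and runs from -2.4 kcal/mol to -1.8 kcal/mol in eight of ten: this step lies over the upper end of that span. For a next step of this class computed alike: add the class's median to the barrier at M06-2X/def2-TZVP and allow for 0.3 kcal/mol: in eight of ten or more of these steps the sum lay that near the barrier at ωB97M-V/def2-TZVP. This step's own sum, 19.3 kcal/mol, misses its barrier at ωB97M-V/def2-TZVP by 0.7 kcal/mol: more than the allowance; with nothing added the two barriers lie 1.4 kcal/mol apart; this step is one of the 56 steps counted.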